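What did the forecaster think on seeing `O[C@@H:3]1[CH:7]=[CH:1][CH2:8][CH2:2][CH2:5]1` next to `[CH2:2]=[CH2:5]` and `O/[CH:3]=[CH:7]/[CH:1]=[CH2:8]`? The forecaster thought of a cyclohexene ring that should come apart into ethene and a diene.

Look at the drawn structures yourself for a moment. The reactant is a ring of six carbons, with a hydroxyl group on C3 and a double bond between C7 and C1. C3-C5 breaks and C2-C8 breaks. In the products C2 and C5 make up the ethene, and C3, C7, C1 and C8 make up the diene, which keeps the hydroxyl group on C3.

How did the forecaster get to a barrier? The forecaster reasoned from the unsubstituted ring, whose opening it expected to cost a great deal of energy. It expected the back reaction of that parent to have a barrier of its own on top of this cost. The forecaster argued that the oxygen lone pair would stabilise the developing pi system at C3, and that the hydroxyl group would be conjugated with the diene in the product. The forecaster concluded that the barrier should therefore lie somewhat under that of the parent.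

What about the two lengths? The forecaster reasoned in the reverse sense: a diene with a donor at one terminus should have its largest frontier coefficient at the other terminus, C8. The forecaster inferred that C3-C5 should be the more stretched bond at the transition state and C2-C8 the shorter one. It expected the difference to be small, because the forecaster judged ethene to be an unactivated partner.

And the position of the transition state? The forecaster reasoned that a step costing so much energy should have a transition state that looks like the fragments, so it expected a late one.

The data set of Grambow, Pattanaik and Green reports no path followed down from this saddle point; it checked that the motion of the imaginary mode fits the bonds that change. The saddle point and the energies at ωB97X-D3/def2-TZVP are the set's: electronic energies in the gas phase, each side as the set optimised it, the molecules of a side together as one complex. Ours, at B3LYP-D3(BJ)/def2-SVP on the set's geometries, are the bond orders (Wiberg, IAO basis), the IAO charges and any energy named at that level.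

Begin with the bond at the carbon that bears the hydroxyl group. The optimised structures have C3-C5 at 1.53 Å in the reactant and C3-C5 at 2.25 Å at the transition state. On this length, the forecast of 2.33 Å for C3-C5 is 0.08 Å longer than the calculated value and counts as a hit.

Now the other breaking bond. Here you find C2-C8 at 1.52 Å in the reactant and C2-C8 at 2.17 Å at the transition state. The forecast of 2.20 Å for C2-C8 is 0.03 Å longer than the calculated value and counts as a hit.

How high is the saddle point? The calculation finds a reaction energy that comes to 44.7 kcal/mol. For the way back there is a 24.9 kcal/mol reverse barrier above the products' complex. The forward direction has a 69.6 kcal/mol barrier above the reactant. As for the height: the blind forecast of 66.0 kcal/mol for the barrier lies 3.6 kcal/mol under the calculated value.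

How far have the bonds come at the saddle point? In terms of bond order, C3-C5 has made 66% of its change in bond order at the transition state, and C2-C8 has made 60% of its change in bond order. The ethene unit shows a bond order of 1.54 for C5-C2. On average the two breaking bonds stand at 63% of their change in bond order. Regarding the position, the blind forecast that the transition state would be late holds: the saddle point is late.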